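`COC(=O)[C:6](C(C)=O)=[N+:2]=[N-:3].C1COC([C:4]#[CH:5])O1`

Five atoms make the ring I have to track: C6, N2, N3, C4 and C5. I name each atom by its label from here on. I write the step down as drawn: `COC(=O)[C:6](C(C)=O)=[N+:2]=[N-:3].C1COC([C:4]#[CH:5])O1>>COC(=O)[C@@:6]1(C(C)=O)[N:2]=[N:3][C:4](C2OCCO2)=[CH:5]1`. The step drawn here, read from left to right, is a 1,3-dipolar cycloaddition of a diazo compound to an alkyne. For the bonds I use these terms: charges are IAO charges and bond orders are Wiberg bond orders in the IAO basis.

I read the left side. C6 is the diazo carbon. It carries the ester group and the acetyl group. C6 is bonded to N2, and N2 to N3. In the drawing N2 bears a formal plus and N3 a formal minus. That chain of three atoms is one part of the ring. The other part is the alkyne. C4 carries the ring with two oxygens. C5 carries the hydrogen.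

Now the right side. C6 is bonded to C5, and N3 to C4. So two bonds form: C6-C5 and N3-C4. C6-N2 drops to a single bond. The triple bond C5-C4 is a double bond in the drawn product. The hydrogen stays on C5, and the ring with two oxygens stays on C4. The drawn product has no formal charges. C6 ends up with four different groups: the ester, the acetyl, N2 and C5. It is the one ring atom without a double bond in the drawn product.

I fix the setting now. The setting, unless another is named: electronic energy, B3LYP-D3(BJ)/def2-SVP, the gas phase, with a barrier measured from the complex of the two partners.

I look at the gaps C6-C5 and N3-C4. 26% into the stretch of the path in which the bonds change, the electronic energy at B3LYP-D3(BJ)/def2-SVP in the gas phase stands at 25.2 kcal/mol above the complex of the two partners; C6-C5 is 2.34 Å long (bond order 0.18), N3-C4 is 2.27 Å long (0.19).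

Where does the transition state lie? 38% of the stretch of the path in which the bonds change lies before the transition state.

How high is it? The calculation has a barrier of 26.9 kcal/mol at B3LYP-D3(BJ)/def2-SVP in the gas phase, in electronic energy, above the complex of the two partners. Right beside it stands a barrier of 28.7 kcal/mol at ωB97M-V/def2-TZVP//B3LYP-D3(BJ)/def2-SVP in the gas phase, in electronic energy, above the complex of the two partners.

How far have the forming bonds come at that point? The two forming bonds have made 31% of their change in bond order at the transition state, on average: by that measure (under 40% early, over 60% late) it is early; where it lies on the way, in per cent of the stretch, is another measure. The path runs in one stage.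

I go back to C6-C5 and N3-C4. 97% into the stretch of the path in which the bonds change, the electronic energy at B3LYP-D3(BJ)/def2-SVP in the gas phase stands at 14.8 kcal/mol below the complex of the two partners; C6-C5 is 1.57 Å long (bond order 0.95), N3-C4 is 1.52 Å long (1.00). From the point at 97% of that stretch the energy has 12.2 kcal/mol yet to fall to the minimum at the product end of the path. The step has a -27.0 kcal/mol reaction energy at B3LYP-D3(BJ)/def2-SVP in the gas phase, in electronic energy, between the minima at the two ends of the path.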